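I start from the drawing the forecaster had in front of it: `CC/[CH:7]=[N+:8](\C)[CH2-:4].COC(=O)C[C:6]#[CH:2]>>CC[C@@H:7]1[N:8](C)[CH2:4][C:6](CC(=O)OC)=[CH:2]1`. The forecaster thought first of the ylide and judged it highly reactive. It reasoned that the negative charge on C4 had nothing to spread into except the iminium.

I pause on the drawing before going further. As drawn, from left to right, this step is a 1,3-dipolar cycloaddition of an azomethine ylide to an alkyne. Partner A is `[CH2-:4]/[N+:8](C)=[CH:7]/CC`, which bears C4, C7 and N8, and partner B is `[CH:2]#[C:6]CC(=O)OC`, which bears C2 and C6.

I read the atoms one by one. Partner A has the ethyl group on C7 and a methylene end at C4. N8 stands between them and bears a methyl group. It also bears the formal positive charge, and C4 bears the formal negative charge. Partner B ends in the bare carbon C2. Its other alkyne carbon, C6, carries the methylene that leads on to the ester group.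

Now the bonds. C7-C2 forms. C4-C6 forms. C7-N8 drops to a single bond. C2-C6 is drawn triple on the left and double on the right. The ring of the product has five atoms: C7, N8, C4, C6 and C2. That much I can commit to from the drawing alone.

Back to the forecaster. It judged partner B essentially unactivated. It argued that the methylene cut the ester group off from the triple bond. It expected the ester group to do little for the accepting orbital of the alkyne. The forecaster expected a barrier governed by distortion: bending the linear alkyne and pyramidalizing the ylide termini.

The forecaster then turned to the two contacts. It thought C4 the more nucleophilic end, bound for the shielded carbon C6. It reasoned that C7 had the easier target in the bare carbon C2. The C7-C2 contact should be slightly shorter than the C4-C6 contact. Both contacts should stay long, well beyond a single bond. The forecaster reasoned that a strongly exothermic ring closure should have a saddle point resembling the separated partners. It concluded that the transition state should be early.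

Now I go to the calculation, and I want the height of the climb before anything else. The level is B3LYP-D3(BJ)/def2-TZVP//B3LYP-D3(BJ)/def2-SVP in the gas phase, the energies are given in electronic energy and a barrier is counted from the complex of the two partners, unless something else is named. The calculation gives a barrier of 2.3 kcal/mol in electronic energy above the complex of the two partners at B3LYP-D3(BJ)/def2-TZVP//B3LYP-D3(BJ)/def2-SVP in the gas phase. The blind forecast of 11.0 kcal/mol for the barrier in electronic energy above the complex of the two partners at B3LYP-D3(BJ)/def2-TZVP//B3LYP-D3(BJ)/def2-SVP in the gas phase proved 8.7 kcal/mol too high.

I settle the far end of the path next. The step carries a reaction energy of -72.9 kcal/mol in electronic energy between the minima at the two ends of the path at B3LYP-D3(BJ)/def2-TZVP//B3LYP-D3(BJ)/def2-SVP in the gas phase.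

Now the two partners at the saddle point. The electronic distortion energy of partner B at B3LYP-D3(BJ)/def2-SVP in the gas phase, 5.0 kcal/mol, is larger than that of partner A, 3.4 kcal/mol. Opposite these costs stands an electronic interaction energy of -15.5 kcal/mol between the two distorted partners at the transition state at B3LYP-D3(BJ)/def2-SVP in the gas phase. I look at the frontier orbitals too. The gap from the HOMO of partner B to the LUMO of partner A at B3LYP-D3(BJ)/def2-SVP, 7.3 eV, is larger than the gap from the HOMO of partner A to the LUMO of partner B at B3LYP-D3(BJ)/def2-SVP, 4.0 eV.

Next, the saddle point itself. It has a single imaginary frequency of 236i cm-1. The path has a single stage.

I take the bond at the ethyl-bearing carbon now. The optimised structure has C7-C2 measuring 2.51 Å at the transition state. The forecast of 2.22 Å for C7-C2 proved 0.29 Å too short. The finished ring has C7-C2 measuring 1.52 Å at the product end of the path.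

I move to the other new bond, at the methylene end. The saddle point has C4-C6 measuring 2.59 Å at the transition state. The forecast of 2.32 Å for C4-C6 proved 0.27 Å too short. The finished ring has C4-C6 measuring 1.52 Å at the product end of the path.

Lengths alone leave one question open. How far have the bonds come? The bond orders are of Wiberg's kind, in the IAO basis and the charges are IAO charges, at B3LYP-D3(BJ)/def2-SVP. At the saddle point I find a C7-C2 bond order of 0.18 at the transition state and a C4-C6 bond order of 0.17. The bonds of the two partners stand beside them, with a C7-N8 bond order of 1.36, a C2-C6 bond order of 2.68 and a C4-N8 bond order of 1.32.

I put the new bonds on a scale. C7-C2 stands at 15% of its change in bond order, and C4-C6 stands at 14% of its change in bond order. At the transition state, C7-C2 and C4-C6 are about equally far along. The calculation assigns a synchronicity of 0.97 at the transition state. The motion over the saddle splits this way: C7-C2 makes up 46% of the stretching of the two forming bonds in the imaginary mode, and C4-C6 makes up 54% of the stretching of the two forming bonds in the imaginary mode.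

One question remains, the position of the saddle point on the path. On average the two forming bonds stand at 15% of their change in bond order at the transition state. The blind forecast that the transition state would be early holds: the saddle point is early.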